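Which bonds have to be made and broken in `C[C:7]#[N+:1][CH-:3]/[C:2](C)=[N:4]/c1ccncc1>>C[c:7]1[n:1][cH:3][c:2](C)[n:4]1-c1ccncc1`?

As drawn, from left to right, this step is a ring closure of a C-imidoyl nitrile ylide to an imidazole.

One bond has to be made, C7-N4, and none has to be broken outright. C7 and N4 are the two ends of the open chain C7, N1, C3, C2, N4, and the new bond closes a ring of five atoms. In the reactant, C7 carries a methyl group and is triple-bonded to N1, which bears the formal positive charge. N1 is singly bonded to C3, which carries one hydrogen and the formal negative charge. C3 is singly bonded to C2, which carries another methyl group and is double-bonded to N4. N4 bears a pyridine ring, attached through the carbon opposite that ring's nitrogen. In a Kekulé drawing of the product, C7-N1 is a double bond, C2-N4 drops to a single bond, and C3-C2 rises to a double bond. The product carries no formal charges.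

The barriers told here are electronic energies, all at B3LYP-D3(BJ)/def2-SVP; as its zero a barrier has the reactant at its lowest located minimum; the structures are the gas-phase ones throughout, and a solvent model is laid on them in single-point calculations. The barrier of this step is 1.2 kcal/mol in the gas phase, 2.3 kcal/mol in a conductor-like polarizable continuum model of acetonitrile; the shift with the change of medium is +1.1 kcal/mol. Among the steps counted for the class, 64 in all, the shifts centre on a median of +0.9 kcal/mol, with eight of ten inside +0.4 kcal/mol to +1.3 kcal/mol; this step is one of the counted; it lies within that span. Turning to a further step of this class, add 0.9 kcal/mol to its barrier in the gas phase to estimate the one in the conductor-like model of acetonitrile, plus or minus 0.5 kcal/mol, the span's greatest distance from the median; the margin is as wide as the shift scatters in the class and says nothing of a model's accuracy; more than half of the median shift is margin here (0.5 kcal/mol of 0.9 kcal/mol): the direction carries to a further step, the size much less so. This step's barrier by the rule is 1.2 kcal/mol plus 0.9 kcal/mol, which is 2.1 kcal/mol; the calculation in the conductor-like model of acetonitrile gives 2.3 kcal/mol, and that leaves 0.2 kcal/mol, inside the margin; with nothing added the gap would be 1.1 kcal/mol.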